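`Fc1ccc(/[CH:4]=[CH:6]/[O:9][CH2:7][CH:3]=[CH2:1])cc1`

Six atoms make up the ring in which the bonds change: C4, C6, O9, C7, C3 and C1, taken in that order, with a chair shape at the transition state. The reactant is `Fc1ccc(/[CH:4]=[CH:6]/[O:9][CH2:7][CH:3]=[CH2:1])cc1`, an ether whose oxygen, O9, joins two unsaturated carbon chains. On one side of O9 stands C6, which bears one hydrogen and is doubly bonded to C4. C4 bears one hydrogen and a phenyl ring, and this ring carries a fluorine atom para to C4. On the other side of O9 stands C7, a methylene carbon attached to C3. C3 bears one hydrogen and is doubly bonded to C1, a methylene end. The aryl group is thus the one substituent on the six reacting atoms; every other position on them is taken by hydrogen. The two ends of the open chain, C4 and C1, are joined in this step: the new bond C4-C1 forms, and O9-C7 breaks. C6-O9 rises to a double bond, and C7-C3 rises to a double bond. C4-C6 drops to a single bond, and C3-C1 drops to a single bond. The product is `Fc1ccc([C@@H:4]([CH2:1][CH:3]=[CH2:7])[CH:6]=[O:9])cc1`, an aldehyde. Its aldehyde group consists of C6, still with its hydrogen, and O9 as the carbonyl oxygen, and this group is attached to C4. C4 keeps its hydrogen and the fluorophenyl group, and it also carries the chain C1, C3, C7, with C7 as the methylene end of a terminal alkene. The fluorine atom stays para on the ring. C4 is the one stereocentre of the product, drawn with a defined configuration; the reactant has none. As drawn, this reaction is a Claisen-type [3,3]-sigmatropic rearrangement of an allyl vinyl or allyl aryl ether, sulfide or amine; a card of that class is counted over 53 such reactions that we have computed ourselves, each with a path that joins its two ends; all of them are computed here along the path that passes through a chair-shaped saddle point, start from a 1-substituted allyl vinyl ether, and vary in the (E) group on the end carbon of the vinyl part. A barrier counts from the minimum at the reactant end of the path; all energies are electronic, at ωB97M-V/def2-TZVP//B3LYP-D3(BJ)/def2-SVP in the gas phase. On the card the middle eight tenths of the barriers run from 28.3 kcal/mol to 32.2 kcal/mol, around a median of 30.5 kcal/mol. Tried on its own members, each left out in turn, the median of the others misses the calculated barrier by 1.0 kcal/mol on the mean; 79% of these estimates lie within two kcal/mol. Left out in its turn, this reaction is given 30.5 kcal/mol. Its calculated barrier is 30.2 kcal/mol. Among the card's barriers this one lies inside the span that holds eight of ten. The estimate is 0.3 kcal/mol too high; this miss is smaller than the card's mean error, 1.0 kcal/mol. At the saddle point, C4-C1 measures 2.35 Å to 2.40 Å in eight of ten of the card's reactions, 2.36 Å by the card's estimate and 2.39 Å in the calculation; O9-C7 measures 1.92 Å to 1.98 Å in eight of ten of the card's reactions, 1.95 Å by the card's estimate and 1.96 Å in the calculation. Judged by how far the bond changes have come, the transition state is central.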